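I start with what sits on the reacting atoms. The furan `CC[c:8]1[cH:5][cH:1][cH:6]o1` carries an ethyl group on C8, next to the ring oxygen. C6, on the other side of that oxygen, bears only hydrogen. C5 and C1 are the two inner ring carbons. The partner `CC(=O)/[CH:2]=[CH:4]/Cl` has an acetyl group on C2 and a chlorine on C4. The product is `CC[C@:8]12[CH:5]=[CH:1][C@H:6](O1)[C@H:4](Cl)[C@H:2]2C(C)=O`. Two bonds form: C8-C2 is a new bond, and C6-C4 is a new bond. C2-C4 drops to a single bond. C8-C5 drops to a single bond, and C1-C6 drops to a single bond. C5-C1 rises to a double bond. The reacting atoms close a ring of six atoms at the transition state, endo, with the enone s-cis.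

How high should the climb be? The forecaster reasoned that the acetyl group and the chlorine polarise the enone and should help the addition. It reasoned that the furan would be a sluggish partner, since its ring delocalisation must be given up. A barrier in the middle of the usual range was expected. For the reaction energy, the forecaster argued that two new single bonds replace two double-bond components, but that the lost delocalisation and the oxygen-bridged bicycle should eat into the gain.

Now I need a convention: the level is ωB97M-V/def2-TZVP//B3LYP-D3(BJ)/def2-SVP in the gas phase and the energies are given in electronic energy, unless something else is named; a barrier is counted from the separated molecules. The saddle point comes out with a barrier of 17.4 kcal/mol in electronic energy above the separated molecules at ωB97M-V/def2-TZVP//B3LYP-D3(BJ)/def2-SVP in the gas phase. On the height of the climb, the blind forecast of 17.0 kcal/mol for the barrier in electronic energy above the separated molecules at ωB97M-V/def2-TZVP//B3LYP-D3(BJ)/def2-SVP in the gas phase was 0.4 kcal/mol too low, which counts as a hit. The blind forecast of -13.0 kcal/mol for the reaction energy in electronic energy between the separate, relaxed molecules of the two sides at ωB97M-V/def2-TZVP//B3LYP-D3(BJ)/def2-SVP in the gas phase was 1.9 kcal/mol too high, which counts as a hit.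

Next I change the kind of energy, one at a time. Zero-point energy is the vibrational energy that a molecule keeps even in its lowest vibrational state. Including it, I get a barrier of 18.5 kcal/mol in electronic energy with zero-point energy above the separated molecules at ωB97M-V/def2-TZVP//B3LYP-D3(BJ)/def2-SVP in the gas phase. Then comes a barrier of 18.0 kcal/mol in enthalpy above the separated molecules at ωB97M-V/def2-TZVP//B3LYP-D3(BJ)/def2-SVP in the gas phase. The next kind brings a barrier of 31.6 kcal/mol in free energy (harmonic, 1 atm) above the separated molecules at ωB97M-V/def2-TZVP//B3LYP-D3(BJ)/def2-SVP in the gas phase. Treating the low modes differently, I find a barrier of 32.5 kcal/mol in free energy (low modes after Grimme, 1 atm) above the separated molecules at ωB97M-V/def2-TZVP//B3LYP-D3(BJ)/def2-SVP in the gas phase. With the other standard state the same saddle point has a barrier of 30.6 kcal/mol in free energy (low modes after Grimme, 1 M) above the separated molecules at ωB97M-V/def2-TZVP//B3LYP-D3(BJ)/def2-SVP in the gas phase.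

Now the level, same geometries: on the geometries optimised at B3LYP-D3(BJ)/def2-SVP, the saddle point's and those of the minima on both sides, the barrier in electronic energy above the separated molecules in the gas phase comes to 13.4 kcal/mol at B3LYP-D3(BJ)/def2-SVP, 12.0 kcal/mol at B3LYP-D3(BJ)/6-31G(d), 10.4 kcal/mol at PBE0-D3(BJ)/def2-SVP, 16.4 kcal/mol at ωB97X-D/def2-SVP and 17.4 kcal/mol at ωB97M-V/def2-TZVP. Last, the medium: going from the gas phase to the SMD (solvation model based on density) continuum model of toluene at B3LYP-D3(BJ)/def2-SVP, in electronic energy, moves the barrier, counted from the separated molecules, by 0.2 kcal/mol, which counts as about the same. For the other solvent, going from the gas phase to the SMD (solvation model based on density) continuum model of acetonitrile at B3LYP-D3(BJ)/def2-SVP, in electronic energy, moves the barrier, counted from the separated molecules, by 0.7 kcal/mol, which counts as about the same.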